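`Cc1ccc([SiH2:3][C:2](C)=[O:9])cc1`

Si3-O9 has to be made and Si3-C2 has to be broken in the reaction `Cc1ccc([SiH2:3][C:2](C)=[O:9])cc1>>Cc1ccc([SiH2:3][O:9][C:2]C)cc1`. The step drawn here, read from left to right, is a 1,2-shift of silicon from carbon to oxygen in an acylsilane.

What is the molecule on the left side? It is `C[C:2](=[O:9])[SiH2:3]c1ccc(C)cc1`, an acylsilane whose carbon C2 carries a methyl group and a double bond to O9. Its remaining bond runs to Si3, which bears two hydrogens and a para-methylphenyl ring. Counting C2, Si3 has four neighbours.

What is the molecule on the right side? It is `C[C:2][O:9][SiH2:3]c1ccc(C)cc1`, a neutral carbene. O9 bridges Si3 and C2, so the chain from the ring runs through silicon and oxygen to the carbene centre. C2 is drawn with two bonds only, one to O9 and one to the methyl carbon, and it carries no hydrogen.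

What becomes of the link between C2 and O9? C2-O9 drops to a single bond, from the double bond of the left side. O9 has one neighbour on the left side and two on the right side, while C2 has three on the left and two on the right.

The geometries come from B3LYP-D3(BJ)/def2-SVP and stay the same at both levels; the energies are electronic, in the gas phase; each reaction energy is taken between the reactant and the product, each at its lowest located minimum. This step's reaction energy is 32.6 kcal/mol at B3LYP-D3(BJ)/def2-SVP and 25.9 kcal/mol at ωB97M-V/def2-TZVP; the shift is -6.7 kcal/mol. For this class (105 counted steps), shifts run from -6.9 kcal/mol to -6.3 kcal/mol in eight cases of ten, with a median of -6.6 kcal/mol; this step, one of those counted, lies inside that span. Given a further step of the class, the estimate of the reaction energy at ωB97M-V/def2-TZVP is the value at B3LYP-D3(BJ)/def2-SVP less 6.6 kcal/mol; 0.3 kcal/mol is the margin (how far that span reaches from its median); the margin is on the shift between the two levels alone, not on how accurate either level is. Worked on this step, 32.6 kcal/mol less 6.6 kcal/mol makes 26.0 kcal/mol, against 25.9 kcal/mol at ωB97M-V/def2-TZVP; the difference, 0.1 kcal/mol, is inside the margin.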